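Student: How high is the barrier when `COCO` and `C=NN(C)C` exchange their pieces in one ring, and how close did a forecast made from the drawings alone come?

Let us begin with what the forecaster could see. It had the drawn structures, the list of bonds that change, the level of theory and the medium. It had no energy, no length and no bond order from the calculation. The whole change is `C=[N:8][N:9](C)C.C[O:6][CH2:5][OH:3]>>[O:3]=[CH2:5].C=[N:8][O:6]C.C[NH:9]C`. For the names, partner A is `C[O:6][CH2:5][OH:3]`, which bears O3, C5, O6 and H3, and partner B is `C=[N:8][N:9](C)C`, which bears N8 and N9. Read off the drawing: H3-N9 forms and O6-N8 forms, while O3-H3 breaks, C5-O6 breaks and N9-N8 breaks. C5-O3 rises to a double bond, which leaves `C=O` beside `C=NOC` and `CNC`. The reacting atoms form a ring of six atoms at the transition state.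

From that much the forecaster reasoned as follows. It thought that splitting the nitrogen-nitrogen bond in a neutral ring with no catalyst would be costly, and that the new oxygen-nitrogen bond would pay back little. The forecaster pictured the new carbonyl bond and the N-H bond as the main compensation. It expected the dimethylamino nitrogen to take up a proton readily and the methoxy oxygen to be only a moderate nucleophile. The forecaster concluded that the barrier would be set by pushing five bond changes through one ring at once. On geometry, the forecaster argued that proton motion should be easy, so that the hydrogen would already be on its way to N9 though still stretched from it. It expected the carbon-oxygen cleavage to trail the proton somewhat and to be incomplete at the saddle point. Weighing these two against each other, it guessed a transition state in the middle of the path.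

Now to the calculation, and geometry comes before energy. For the proton, the optimised saddle point has H3-N9 measuring 1.03 Å at the transition state, and the product end shows H3-N9 measuring 1.02 Å at the product end of the path. The blind forecast of 1.30 Å for H3-N9 at the transition state is 0.27 Å longer than the calculated value. The bond the proton leaves appears as O3-H3 measuring 1.77 Å.

Next, the carbon-oxygen bond of partner A. It starts as C5-O6 measuring 1.42 Å at the reactant end of the path and the saddle point has C5-O6 measuring 2.22 Å at the transition state. On this length, the forecast of 1.95 Å for C5-O6 is 0.27 Å shorter than the calculated value.

The two bonds at N8 remain, with O6-N8 measuring 1.89 Å and N9-N8 measuring 1.90 Å.

How far has each bond come? A convention is needed here: the charges are IAO charges and the bond orders are of Wiberg's kind, in the IAO basis. On that scale H3-N9 has made 90% of its change in bond order at the transition state, and O3-H3 has made 93% of its change in bond order. For the carbon-oxygen bond, C5-O6 has made 83% of its change in bond order. Around N8, O6-N8 has made 49% of its change in bond order and N9-N8 has made 53% of its change in bond order. Over the whole set, the several forming and breaking bonds have made 74% of their change in bond order on average. As to where the saddle point lies on the path, the blind forecast that the transition state would be central does not hold: the saddle point is late.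

Finally your question about the height. The convention for the energies: the level is B3LYP-D3(BJ)/def2-SVP in the gas phase and the energies are given in electronic energy, unless something else is named; a barrier is counted from the complex of the two partners. Two other functionals, applied to the same geometries, were tried as well. One of them yields a barrier of 93.1 kcal/mol in electronic energy above the complex of the two partners at M06-2X/def2-TZVP//B3LYP-D3(BJ)/def2-SVP in the gas phase. The other yields a barrier of 88.3 kcal/mol in electronic energy above the complex of the two partners at ωB97M-V/def2-TZVP//B3LYP-D3(BJ)/def2-SVP in the gas phase. At the level of the geometries themselves the climb comes out as a barrier of 80.3 kcal/mol in electronic energy above the complex of the two partners at B3LYP-D3(BJ)/def2-SVP in the gas phase. The blind forecast of 48.0 kcal/mol for the barrier in electronic energy above the complex of the two partners at B3LYP-D3(BJ)/def2-SVP in the gas phase lies 32.3 kcal/mol under the calculated value.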